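How do I read this step from its structures, and how far does its computed barrier shift?

Start with the groups at the reacting atoms in the reaction as drawn: `C/[N:1]=[CH:8]/[CH:4]=[C:7](/c1cccc([N+](=O)[O-])c1)[O:3][C:9](C)=O>>C[N:1](/[CH:8]=[CH:4]\[C:7](c1cccc([N+](=O)[O-])c1)=[O:3])[C:9](C)=O`. The step drawn here, read from left to right, is a 1,5-shift of an acyl group from oxygen to nitrogen.

On the left, N1 carries a methyl group and a double bond to C8, and C8 bears one hydrogen. C8 is joined to C4, which also bears one hydrogen and has a double bond to C7. C7 carries O3 and a phenyl ring with a nitro group meta to the point of attachment. O3 links C7 to C9, the carbonyl carbon of an acetyl group, and C9 has a methyl group and a doubly bonded oxygen of its own. The reactant is an imine at one end of the chain and an enol acetate at the other.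

Between the two sides, the acetyl group changes its partner: N1-C9 forms, and O3-C9 breaks. C7-O3 rises to a double bond, and C8-C4 rises to a double bond. N1-C8 drops to a single bond, and C4-C7 drops to a single bond. On the right, N1 is the nitrogen of an amide with the acetyl group on it, and C7 is the carbonyl carbon of an aryl ketone.

As its zero a barrier has the reactant at its lowest located minimum; the geometries are those optimised in the gas phase, and a solvent model enters by single-point energies on them; the barriers told here are electronic energies, all at B3LYP-D3(BJ)/def2-SVP. For this step a barrier of 7.5 kcal/mol in the gas phase stands beside one of 6.7 kcal/mol in a conductor-like polarizable continuum model of acetonitrile: a change of -0.8 kcal/mol. Among the steps counted for the class, 155 in all, this change of medium moves the barrier by -1.8 kcal/mol in the median; -2.9 kcal/mol to -0.5 kcal/mol covers eight of ten steps; this step is one of the counted; it lies within that span. With a further step of the class in view, the barrier in the conductor-like model of acetonitrile is estimated as the one in the gas phase less 1.8 kcal/mol; that estimate has a margin of 1.3 kcal/mol, the span's greatest distance from the median; the margin speaks of the shift alone and leaves open whether the continuum model is right; the margin of this class is larger than half of its median shift (1.3 kcal/mol against 1.8 kcal/mol): in eight of ten counted steps the barrier shifts the same way, by -2.9 kcal/mol at one end and -0.5 kcal/mol at the other. With this step's own numbers the rule reads 7.5 kcal/mol less 1.8 kcal/mol, or 5.7 kcal/mol; computed in the conductor-like model of acetonitrile, the barrier is 6.7 kcal/mol, a distance of 1.0 kcal/mol, inside the margin; had nothing been taken off, only 0.8 kcal/mol would lie between the two: this step is served better without the rule.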